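Start from the groups on the reacting atoms of this step: `N[C:9](N[CH2:1][CH2:5][OH:6])=[O:4]>>[O:6]=[CH2:5].N[C@:9]1([OH:4])N[CH2:1]1`. A carbon-carbon bond forms, a hydrogen-oxygen bond forms, a carbon-carbon bond breaks, a hydrogen-oxygen bond breaks, a carbon-oxygen single bond becomes a double bond and a carbon-oxygen double bond becomes a single bond: this pattern the step shares with the other members of its class, steps that start from one molecule, all from two public data sets, all recomputed alike. Of a structure only the changing bonds, and which of them have an atom in common, decide on membership; 10 non-hydrogen atoms is the largest member's size.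

What do you see in the one molecule you start from, `N[C:9](=[O:4])N[CH2:1][CH2:5][OH:6]`? A urea with a hydroxyethyl chain on one of its nitrogens. Carbon C9 is the carbonyl carbon: it carries O4 by a double bond, an amino group, and the nitrogen of the chain. That nitrogen bears C1, a methylene, and C1 is joined to C5, a second methylene, which bears the hydroxyl oxygen O6 with its hydrogen H6. Where does H6 go? It passes from O6 to O4: O6-H6 breaks and O4-H6 forms. What happens to the chain? C1-C5 breaks and C9-C1 forms, while C5-O6 rises to a double bond and C9-O4 drops to a single bond. At the saddle point the reacting atoms form a ring of six atoms. What comes out? Two molecules. One is formaldehyde, `[CH2:5]=[O:6]`, made of C5 and O6 with their hydrogens. The other, `N[C@@:9]1([OH:4])[CH2:1]N1`, has a new ring of three atoms, an aziridine of C9, C1 and the nitrogen between them, and C9 now bears a hydroxyl group, O4 with the former H6, beside its amino group.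

Both barriers are electronic energies in the gas phase, counted from the minimum at the reactant end of the path, on geometries from B3LYP-D3(BJ)/def2-SVP. This step's barrier is 87.1 kcal/mol at B3LYP-D3(BJ)/def2-SVP and 89.4 kcal/mol at ωB97M-V/def2-TZVP: it moves by +2.3 kcal/mol. The class's own record, 178 steps computed alike: a median move of +4.3 kcal/mol, eight of ten from +1.9 kcal/mol to +7.0 kcal/mol: this step lies inside that span. The barrier at ωB97M-V/def2-TZVP of a next step computed alike is estimated by its barrier at B3LYP-D3(BJ)/def2-SVP with the class's median added, give or take 2.7 kcal/mol: the sum lay that near in eight of ten or more of the steps counted. Left as it stands, this step's 87.1 kcal/mol at B3LYP-D3(BJ)/def2-SVP lies 2.3 kcal/mol from its barrier at ωB97M-V/def2-TZVP; the sum with the median, 91.4 kcal/mol, is 2.0 kcal/mol off, within the allowance. This step belongs to the 178 steps counted.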